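What sits on the reacting atoms? In `CCOC(=O)C[S:4]C`, S4 carries a methyl group on one side and on the other a methylene attached to the ester carbonyl. In `C[CH:5](C)[Br:2]`, C5 carries two methyl groups, one hydrogen and Br2. Nothing beyond the drawing is taken on trust yet, so here is the drawing of the whole step: `CCOC(=O)C[S:4]C.C[CH:5](C)[Br:2]>>CCOC(=O)C[S@@+:4](C)[CH:5](C)C.[Br-:2]`. Two bonds are at stake: S4-C5 forms and C5-Br2 breaks. In the drawn product `CCOC(=O)C[S@@+:4](C)[CH:5](C)C`, S4 bears three carbon groups and a formal positive charge, and the bromide `[Br-]` stands free.

The step drawn here, read from left to right, is a bimolecular alkylation of a sulfide by an alkyl halide to a sulfonium salt.

From these structures one would expect S4 to attack C5 from the side opposite Br2. The forecaster reasoned that such a concerted displacement would have a single transition state and no intermediate, so the path should run in one stage. The forecaster expected C5-Br2 to have loosened further than S4-C5 at the transition state, so that C5-Br2 should change earlier. The forecaster thought the ester would slightly dull the lone pairs on S4. It reasoned that this moderate nucleophile and the two methyl groups on C5 would place the transition state midway, so that it should count as central. The forecaster reasoned that the barrier would come from the secondary carbon, the dulled sulfide and the charge created in a polar medium.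

Each of those claims needs checking against the calculation. What exactly does an energy count from? Unless something else is named, an energy here is an electronic energy at B3LYP-D3(BJ)/ma-def2-SVP (with p functions on hydrogen) in a conductor-like polarizable continuum model of acetonitrile, and a barrier is counted from the complex of the two partners; the geometries were optimised in that medium too. And a bond order, counted how? Bond orders are Wiberg bond orders in the IAO basis.

How do S4-C5 and C5-Br2 stand on the climb? 23% into the stretch of the path in which the bonds change, the electronic energy at B3LYP-D3(BJ)/ma-def2-SVP (with p functions on hydrogen) in a conductor-like polarizable continuum model of acetonitrile stands at 12.5 kcal/mol above the complex of the two partners; S4-C5 is 2.96 Å long (bond order 0.07), C5-Br2 is 2.45 Å long (0.65).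

Where on this stretch is the saddle point? The transition state comes at 50% of the stretch of the path in which the bonds change.

How high is that saddle point? The calculation returns a barrier in electronic energy above the complex of the two partners at ωB97M-V/def2-TZVP//B3LYP-D3(BJ)/ma-def2-SVP (with p functions on hydrogen) in a conductor-like polarizable continuum model of acetonitrile that comes to 23.1 kcal/mol. Beside it stands a barrier in electronic energy above the complex of the two partners at B3LYP-D3(BJ)/ma-def2-SVP (with p functions on hydrogen) in a conductor-like polarizable continuum model of acetonitrile that comes to 16.8 kcal/mol. On the height, the blind forecast of 24.0 kcal/mol for the barrier in electronic energy above the complex of the two partners at B3LYP-D3(BJ)/ma-def2-SVP (with p functions on hydrogen) in a conductor-like polarizable continuum model of acetonitrile lies 7.2 kcal/mol over the calculated value.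

And how far have the bonds come at that saddle point? The blind forecast that the transition state would be central holds: judged by how far the bond changes have come at the transition state, 48% on average (under 40% early, over 60% late), the transition state is central; the per cent of the stretch says where it lies on the way, which is another measure.

Does one bond lead the other along the path? The blind forecast that C5-Br2 would change before S4-C5 along the path has the numbers leaning for it: the bond orders on either side of the saddle point put C5-Br2 ahead, though not by enough on every measure for a firm call.

Past the saddle point, how do S4-C5 and C5-Br2 stand? 74% into the stretch of the path in which the bonds change, the electronic energy at B3LYP-D3(BJ)/ma-def2-SVP (with p functions on hydrogen) in a conductor-like polarizable continuum model of acetonitrile stands at 12.9 kcal/mol above the complex of the two partners; S4-C5 is 2.35 Å long (bond order 0.59), C5-Br2 is 3.00 Å long (0.10).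

The point at 74% of that stretch is not the path's end: its energy stands 19.5 kcal/mol above the minimum at the product end of the path. The calculation finds a -6.6 kcal/mol reaction energy in electronic energy between the minima at the two ends of the path at B3LYP-D3(BJ)/ma-def2-SVP (with p functions on hydrogen) in a conductor-like polarizable continuum model of acetonitrile.

How many stages did the bonds need along the way? The blind forecast that the path would run in one stage holds: along the path the bonds change in one stage.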